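`COCc1cn[c:2]([O:5]/[CH:4]=[N:3]/C)nc1`

What sits around the reacting atoms? C2 is a ring carbon flanked by two ring nitrogens, and it carries O5. O5 is joined to C4, which bears one hydrogen and a double bond to N3, and N3 carries a methyl group. A methoxymethyl group stands across the ring from C2.

The step as drawn is `COCc1cn[c:2]([O:5]/[CH:4]=[N:3]/C)nc1>>COCc1cn[c:2]([N:3](C)[CH:4]=[O:5])nc1`.

The step drawn here, read from left to right, is a Chapman rearrangement.

Which bonds have to change? C2-N3 forms and C2-O5 breaks. O5-C4 rises to a double bond, and C4-N3 drops to a single bond. The ring carbon C2 thus trades O5 for N3.

What might the structures lead one to expect? The forecaster reasoned that the short chain from O5 to N3 would force a cramped geometry at the saddle point. It thought this constraint would be the main cost of the climb. The forecaster argued that the two nitrogens beside C2 would take up the negative charge of the attack. It expected the growing carbonyl at C4 to pay back part of the bond breaking. The forecaster reasoned that the product would lie below the reactant because an amide with its strong carbonyl would replace an imidate.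

What has to be known now is how high the saddle point stands, and on which scale. One convention comes ahead of any number: unless the sentence names something else, read every energy as electronic energy at ωB97M-V/def2-TZVP on geometries from B3LYP-D3(BJ)/def2-SVP in the gas phase and every barrier as measured from the reactant at its lowest located minimum.

How high, then? The calculation places the step at a barrier of 35.3 kcal/mol in electronic energy above the reactant at its lowest located minimum at ωB97M-V/def2-TZVP//B3LYP-D3(BJ)/def2-SVP in the gas phase.

The blind forecast of 33.0 kcal/mol for the barrier in electronic energy above the reactant at its lowest located minimum at ωB97M-V/def2-TZVP//B3LYP-D3(BJ)/def2-SVP in the gas phase proved 2.3 kcal/mol too low.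

Is the bare electronic figure enough? Zero-point energy is the vibrational energy that a molecule keeps even at absolute zero. With that term the step shows a barrier of 34.2 kcal/mol in electronic energy with zero-point energy above the reactant at its lowest located minimum at ωB97M-V/def2-TZVP//B3LYP-D3(BJ)/def2-SVP in the gas phase. Enthalpy brings a barrier of 34.0 kcal/mol in enthalpy above the reactant at its lowest located minimum at ωB97M-V/def2-TZVP//B3LYP-D3(BJ)/def2-SVP in the gas phase.

What of free energy? The harmonic treatment yields a barrier of 36.0 kcal/mol in free energy (harmonic, 1 atm) above the reactant at its lowest located minimum at ωB97M-V/def2-TZVP//B3LYP-D3(BJ)/def2-SVP in the gas phase. And the low modes? The treatment after Grimme yields a barrier of 35.1 kcal/mol in free energy (low modes after Grimme, 1 atm) above the reactant at its lowest located minimum at ωB97M-V/def2-TZVP//B3LYP-D3(BJ)/def2-SVP in the gas phase.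

Does the standard state count for anything? At the other standard state the harmonic treatment yields a barrier of 36.0 kcal/mol in free energy (harmonic, 1 M) above the reactant at its lowest located minimum at ωB97M-V/def2-TZVP//B3LYP-D3(BJ)/def2-SVP in the gas phase. The treatment after Grimme at that state yields a barrier of 35.1 kcal/mol in free energy (low modes after Grimme, 1 M) above the reactant at its lowest located minimum at ωB97M-V/def2-TZVP//B3LYP-D3(BJ)/def2-SVP in the gas phase.

Where does the step lead? The path closes with a -16.1 kcal/mol reaction energy in electronic energy between the minima at the two ends of the path at ωB97M-V/def2-TZVP//B3LYP-D3(BJ)/def2-SVP in the gas phase. Its two ends also show a -19.8 kcal/mol reaction energy in electronic energy between the minima at the two ends of the path at B3LYP-D3(BJ)/def2-SVP in the gas phase. The step carries a -23.9 kcal/mol reaction energy in electronic energy between the reactant and the product, each at its lowest located minimum at ωB97M-V/def2-TZVP//B3LYP-D3(BJ)/def2-SVP in the gas phase.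

The blind forecast of -17.0 kcal/mol for the reaction energy in electronic energy between the reactant and the product, each at its lowest located minimum at ωB97M-V/def2-TZVP//B3LYP-D3(BJ)/def2-SVP in the gas phase proved 6.9 kcal/mol too high.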